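On seeing `CCO` and `CC(C)(C)C=O` side by side, the forecaster thought of an alkyl group handed from one oxygen to another within a small ring of reacting atoms. The labelled reaction is `C[CH2:9][OH:2].CC(C)(C)[CH:4]=[O:6]>>CC(C)(C)[CH:4]([O:6][CH2:9]C)[OH:2]`. Read off the drawn structures, C4-O2 forms, O6-C9 forms, C9-O2 breaks, and C4-O6 drops to a single bond. The product `C[CH2:9][O:6][CH:4]([OH:2])C(C)(C)C` is one molecule. The hydrogen on O2 in the reactant alcohol stands on O2 in the product as well.

The forecaster reasoned that no help from a proton relay could be expected, so that the whole cost would fall on moving a saturated carbon between two oxygens. It reasoned that the ring would force the incoming and the departing oxygen to a tight angle at the methylene carbon, so that a backside arrangement would be out of reach and the orbitals would be poorly aligned. The forecaster judged both nucleophiles weak: a neutral hydroxyl oxygen that would add to a carbonyl carbon without acid help, and a carbonyl oxygen that would be only a moderate donor toward carbon. The tert-butyl group was expected to press on the forming bond at the carbonyl carbon and to make that carbon a poorer electrophile. A costly barrier was therefore expected.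

On the geometry, the forecaster argued that the new bond to the planar, accessible carbonyl carbon should be the easier one to advance. The forecaster concluded that this bond should be the shorter of the two forming bonds at the saddle point, and that the bond of the alkyl transfer should be the longer. Both were expected to be stretched but clearly engaged. The forecaster pictured bond making and bond breaking as roughly balanced, and it reasoned that the transition state should therefore be central.

The RGD1 data set reports no path followed from this saddle point at a DFT level; it assigned the saddle point to this reaction with a trained classifier. The saddle point and the energies are the set's: electronic energies at B3LYP-D3/TZVP in the gas phase, each side as the set optimised it, each molecule on its own. Ours, at B3LYP-D3(BJ)/def2-SVP on the set's geometries, are the bond orders (Wiberg, IAO basis) and the IAO charges.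

At the saddle point the reacting atoms C4, O2, C9 and O6 form a ring of four atoms. The bond from the alcohol oxygen to the carbonyl carbon comes up at once: the optimised structure has C4-O2 at 1.54 Å at the transition state. For this distance, the forecast of 1.85 Å for C4-O2 came out 0.31 Å too long. The second forming bond joins the carbonyl oxygen to the methylene carbon, and the calculation finds O6-C9 at 2.27 Å. Here the forecast of 2.05 Å for O6-C9 came out 0.22 Å too short. The breaking bond appears with C9-O2 at 2.11 Å.

The bond orders describe the same picture in another measure. The two forming bonds show a bond order of 0.75 for C4-O2 and a bond order of 0.35 for O6-C9, while the breaking bond and the carbonyl bond show a bond order of 0.37 for C9-O2 and a bond order of 1.24 for C4-O6. Expressed as shares of each bond's change: C4-O2 has made 77% of its change in bond order, and O6-C9 has made 37% of its change in bond order. For the breaking bond, C9-O2 has made 63% of its change in bond order. Over the whole set, the three forming and breaking bonds have made 59% of their change in bond order on average, with a synchronicity of 0.81 at the transition state. The blind forecast that the transition state would be central holds: the transition state is central.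

The energies remain. Product and reactants differ by a reaction energy that comes to -11.7 kcal/mol. The back reaction faces a 72.2 kcal/mol reverse barrier above the product. In the forward direction the computed result is a barrier above the separate reactants that comes to 60.5 kcal/mol. Against that figure, the blind forecast of 52.0 kcal/mol for the barrier came out 8.5 kcal/mol too low.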